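`Br[C:9]#[N+:4][O-:5].c1coc([C:8]#[N:1])n1`

The ring of atoms in which the bonds change holds five reacting atoms at the saddle point, C9, N4, O5, C8 and N1, drawn from the two molecules of `Br[C:9]#[N+:4][O-:5].c1coc([C:8]#[N:1])n1>>Br[c:9]1[n:4][o:5][c:8](-c2ncco2)[n:1]1`. The step drawn here, read from left to right, is a 1,3-dipolar cycloaddition of a nitrile oxide to a nitrile.

The nitrile oxide `[O-:5][N+:4]#[C:9]Br` is a short chain: a bromine on C9, a triple bond from C9 to N4, and a single bond from N4 to O5. As drawn, N4 carries the formal positive charge and O5 the formal negative charge, and C9 bears no atom other than the bromine and N4. The nitrile `[N:1]#[C:8]c1ncco1` carries its cyano group on an oxazole ring. In that group C8 and N1 are joined by a triple bond, and N1, at the end, bears no further atom. The one other bond of C8 runs to the ring carbon that stands between the ring oxygen and the ring nitrogen. The oxazole ring has five members as drawn, and its other two carbons each carry a hydrogen. None of its bonds is among those that change.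

Two bonds form, and both join one molecule to the other. C9-N1 forms between the carbon of the nitrile oxide and the nitrogen of the cyano group. O5-C8 forms between the oxygen of the nitrile oxide and the carbon of the cyano group. Written with alternating bonds, the new ring shows C9-N4 and N1-C8 as double bonds, each down from a triple bond in the reactants. In the product `Br[c:9]1[n:4][o:5][c:8](-c2ncco2)[n:1]1`, which carries no formal charges as drawn, C9 of the new ring bears the bromine and C8 bears the oxazole ring through a single bond.

B3LYP-D3(BJ)/def2-SVP for energies, geometries and harmonic frequencies alike, ideal gases at 298.15 K and 1 atm each; in this class two molecules meet at the saddle point, and barriers count from the separated molecules. From electronic to Gibbs free energy a barrier adds three changes: zero-point energy, thermal enthalpy, and entropy times minus the temperature. This reaction's barrier: 9.4 kcal/mol in electronic energy, 21.2 kcal/mol in free energy; the correction is +11.8 kcal/mol. By itself the entropy term is +12.1 kcal/mol: two molecules that moved freely are one unit at the saddle point, and that motion is now vibration. 56 reactions of the class are counted: their median correction is +12.7 kcal/mol, and four of five run from +11.7 kcal/mol to +13.6 kcal/mol; here it lies inside that range. Among these reactions a correction of +12.7 kcal/mol brought the electronic barrier to the one in free energy, within a margin of 1.0 kcal/mol, in at least four cases in five. Here: 22.1 kcal/mol by the sum, 21.2 kcal/mol by the calculation: 0.9 kcal/mol apart, inside the margin.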